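`C1CC1[S@:8]([S:7][CH3:6])=[O:3]`

On sulfur S8 sit a cyclopropyl ring, the oxygen O3 and a second sulfur, S7; S7 carries the methyl carbon C6, and H6 is one of the three hydrogens on C6: `C1CC1[S@:8]([S:7][CH3:6])=[O:3]>>[CH2:6]=[S:7].C1CC1[S:8][OH:3]`. As drawn, from left to right, this step is a syn elimination of a thiosulfinate over five centres, giving a thiocarbonyl compound and a sulfenic acid. The left side is one molecule, the thiosulfinate `[CH3:6][S:7][S@:8](=[O:3])C1CC1`, with S8 drawn as a stereocentre and O3 double-bonded to it. The right side is two molecules. One is the thiocarbonyl compound `[CH2:6]=[S:7]`, made up of C6 with its two remaining hydrogens and S7. The other is the sulfenic acid `[OH:3][S:8]C1CC1`, in which S8 has a single bond to O3 and O3 bears the former H6. H6 passes from C6 to O3: H6-O3 is the new bond and H6-C6 breaks. S7-S8 breaks too, and the two sulfur atoms end up in separate molecules. C6-S7 rises to a double bond. The sulfur-oxygen bond is drawn double on the left and single on the right. By reaction energy is meant the difference between the separate, relaxed molecules of the two sides; the energies are electronic, in the gas phase; the geometries come from B3LYP-D3(BJ)/def2-SVP and stay the same at both levels. This step's reaction energy reads 22.8 kcal/mol at B3LYP-D3(BJ)/def2-SVP and 29.2 kcal/mol at B3LYP-D3(BJ)/def2-TZVP; the shift is +6.4 kcal/mol. In this class, with 96 steps counted, the shift has its median at +7.0 kcal/mol; +5.5 kcal/mol to +8.2 kcal/mol holds eight of ten; this step is among those counted and lies inside that span. As to a further step of the class, the class's rule gives that step's reaction energy at B3LYP-D3(BJ)/def2-TZVP as the one at B3LYP-D3(BJ)/def2-SVP plus 7.0 kcal/mol, with a margin of 1.5 kcal/mol (how far that span reaches from its median); that margin is on the change of level alone. This step by the rule: 22.8 kcal/mol plus 7.0 kcal/mol comes to 29.8 kcal/mol; the value computed at B3LYP-D3(BJ)/def2-TZVP is 29.2 kcal/mol; the difference, 0.6 kcal/mol, is inside the margin; taken over unchanged, the value at B3LYP-D3(BJ)/def2-SVP would lie 6.4 kcal/mol from the one at B3LYP-D3(BJ)/def2-TZVP.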